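In `COC1=[CH:7][C@:1]2(CO)[N:8]=[N:2][C@H:9]1[N:3]=[N:5]2>>COc1[cH:9][n:2][n:8][c:1](CO)[cH:7]1.[N:3]#[N:5]`, the bridgehead carbon C1 carries a hydroxymethyl group, the bridgehead carbon C9 carries a hydrogen, and the ring carbon next to C9 carries a methoxy group. The step drawn here, read from left to right, is a retro-Diels-Alder loss of dinitrogen from the bicyclic adduct of an azine and an alkyne. The reactant `COC1=[CH:7][C@:1]2(CO)[N:8]=[N:2][C@H:9]1[N:3]=[N:5]2` is a bicycle in which three bridges of two atoms each join C1 and C9: the N2-N8 double bond, the N5-N3 double bond, and a carbon-carbon double bond that runs from C7 to the methoxy-bearing carbon. C7 carries a hydrogen and is bonded to C1. The bridge of N3 and N5 is the one that departs: C1-N5 breaks, N3-C9 breaks, and N5-N3 rises to a triple bond in the dinitrogen `N#N`. What remains is the monocyclic pyridazine `COc1[cH:9][n:2][n:8][c:1](CO)[cH:7]1`, whose six-membered ring holds four carbons and the two nitrogens N2 and N8. In that ring C1-N8, C1-C7 and C9-N2 gain double-bond character, and N2-N8 loses double-bond character. C1 now bears N8, C7 and the hydroxymethyl group; C9 bears N2, the hydrogen and the methoxy-bearing carbon. Gas phase, electronic energies, barriers from the reactant at its lowest located minimum; the geometries come from B3LYP-D3(BJ)/def2-SVP. The barrier of this step: 1.1 kcal/mol at B3LYP/def2-SVP; 1.2 kcal/mol at B3LYP-D3(BJ)/def2-SVP; the move, +0.1 kcal/mol. Computed alike, 54 steps of its class show a median move of +0.1 kcal/mol; eight of ten moves range from -0.1 kcal/mol to +0.1 kcal/mol: this step lies at the upper edge of that span. The class's median move is small, +0.1 kcal/mol, so it is the allowance that counts; for a next step of this class computed alike, add the class's median to its barrier at B3LYP/def2-SVP and allow 0.2 kcal/mol either way for the barrier at B3LYP-D3(BJ)/def2-SVP: it held in eight of ten or more of these steps. By themselves this step's two barriers differ by 0.1 kcal/mol; the median puts the sum at 1.2 kcal/mol, a distance of 0.0 kcal/mol: within the allowance. This step is itself among the 54 steps counted.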